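`O=[C:5]([N:7]=[N+:3]=[N-:2])[c:6]1ccccc1F>>[N:2]#[N:3].O=[C:5]=[N:7][c:6]1ccccc1F`

`N#Cc1cc[c:6]([C:5](=O)[N:7]=[N+:3]=[N-:2])cc1>>N#Cc1cc[c:6]([N:7]=[C:5]=O)cc1.[N:3]#[N:2]`

As drawn, from left to right, either reaction is a Curtius rearrangement.

The single change between the two structures is the aryl group on C5: the 2-fluorophenyl member carries a benzene ring with a fluorine atom, the 4-cyanophenyl member a benzene ring with a cyano group. In each member the reactant is an acyl azide. C5 is a carbonyl carbon, bonded to the oxygen, to the ring carbon C6 and to N7, and the azide chain runs N7, N3, N2, with a formal positive charge on N3 and a formal negative charge on N2. The same bonds change in both reactions. C6-N7 forms, C6-C5 breaks and N7-N3 breaks, so the aryl group passes from C5 to N7. C5-N7 rises to a double bond, and N3-N2 rises to a triple bond. The fluorine atom sits on a ring carbon directly next to C6, the atom that gains N7 and loses C5. The cyano group sits on the ring carbon opposite C6, three ring bonds away from it, and its own atoms take no part in any bond change. The products of each reaction are dinitrogen, formed from N3 and N2, and an aryl isocyanate, in which N7 links C6 to C5 and C5 keeps its oxygen.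

Every barrier below is an electronic energy in the gas phase; at 1.0 kcal/mol or less a gap counts as too close to call; either member's barrier starts from the reactant at its lowest located minimum; the geometries come from B3LYP-D3(BJ)/def2-SVP for both levels.

For the 2-fluorophenyl member the barrier at B3LYP-D3(BJ)/def2-SVP is 37.8 kcal/mol, for the 4-cyanophenyl member it is 41.0 kcal/mol: the two lie 3.2 kcal/mol apart, and the 2-fluorophenyl member has the lower barrier.

At B3LYP-D3(BJ)/def2-TZVP one finds a barrier of 31.2 kcal/mol for the 2-fluorophenyl member and of 34.2 kcal/mol for the 4-cyanophenyl member, a gap of 3.0 kcal/mol with the 2-fluorophenyl member as the lower.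

Going from B3LYP-D3(BJ)/def2-SVP to B3LYP-D3(BJ)/def2-TZVP, the barrier of the 2-fluorophenyl member moves by -6.6 kcal/mol, that of the 4-cyanophenyl member by -6.8 kcal/mol: the gap (the 4-cyanophenyl member's barrier less the 2-fluorophenyl member's) goes from +3.2 kcal/mol to +3.0 kcal/mol and so moves by 0.2 kcal/mol.

For the 238 pairs counted in this class, which 183 reactions make up, a gap moves by 0.2 kcal/mol in the median where a barrier moves by 5.8 kcal/mol (sizes alone), and by 0.6 kcal/mol or less in eight pairs of ten; where the gap is called at B3LYP-D3(BJ)/def2-SVP, in 100 pairs, the order holds at B3LYP-D3(BJ)/def2-TZVP in 85, turns in none and is too close to call in 15; the class's count takes in this pair too.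

For a further pair of this class, the gap at B3LYP-D3(BJ)/def2-TZVP is usually found within 0.6 kcal/mol of the gap at B3LYP-D3(BJ)/def2-SVP; a single barrier is another matter: its median move, 5.8 kcal/mol, is at least twice the gap's, 0.2 kcal/mol; what is counted is what the change of level does to a pair's gap, not the error of either level.

This pair's own move of the gap, 0.2 kcal/mol, lies within the 0.6 kcal/mol that covers eight cases of ten; the 2-fluorophenyl member has the lower barrier at B3LYP-D3(BJ)/def2-SVP and at B3LYP-D3(BJ)/def2-TZVP alike: the order holds.

How often such an estimate holds was counted on some computed cases of the class; for further cases it may hold less often.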